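`COC(=O)C[N-:8]/[N+:3](C)=[N:9]/C.[CH:2]#[CH:1]`

Every position of the nitrogen chain carries a group: N8 bears a methylene that leads to a methyl ester, N3 bears a methyl group, and N9 bears a methyl group as well, while C1 and C2 each bear one hydrogen. The step as drawn is `COC(=O)C[N-:8]/[N+:3](C)=[N:9]/C.[CH:2]#[CH:1]>>COC(=O)C[N:8]1[N:3](C)[N:9](C)[CH:2]=[CH:1]1`.

The step drawn here, read from left to right, is a 1,3-dipolar cycloaddition of an azimine to an alkyne.

What stands on each side? On the left are two molecules, the azimine `C/[N:9]=[N+:3](\C)[N-:8]CC(=O)OC` and acetylene `[CH:2]#[CH:1]`. The azimine is an open chain with N8, N3 and N9 in a row, a formal negative charge on N8, a formal positive charge on N3 and a double bond between N3 and N9. Acetylene has a triple bond between C1 and C2. On the right is one neutral molecule, `COC(=O)CN1C=CN(C)N1C`, a ring of five atoms: three nitrogens and two carbons.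

Which bonds are new? Two bonds form, N9-C2 and N8-C1, and they close the ring.

Which bonds are gone? No bond breaks. N9-N3 drops to a single bond, and C2-C1, triple on the left, is drawn double on the right. The formal charges on N8 and N3 are absent from the product as drawn.

Reaction energies are differences between the separate, relaxed molecules of the two sides; all energies are electronic energies in the gas phase; the geometries come from B3LYP-D3(BJ)/def2-SVP and stay the same at both levels.

This step's reaction energy is -48.9 kcal/mol at B3LYP/def2-SVP and -55.0 kcal/mol at B3LYP-D3(BJ)/def2-SVP, a shift of -6.1 kcal/mol.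

Over 413 counted steps of this class, shifts run from -9.8 kcal/mol to -6.8 kcal/mol in eight cases of ten, with a median of -8.1 kcal/mol; among those counted, this step lies over that span.

For a further step of this class, the estimate of the reaction energy at B3LYP-D3(BJ)/def2-SVP is the value at B3LYP/def2-SVP less 8.1 kcal/mol, give or take 1.7 kcal/mol, as far as that span reaches from the median; it is the shift's spread that the margin measures: how near either level comes to the true value is another matter.

For this step the rule yields -48.9 kcal/mol less 8.1 kcal/mol, that is -57.0 kcal/mol; the calculation at B3LYP-D3(BJ)/def2-SVP has -55.0 kcal/mol; 2.0 kcal/mol apart, outside the margin. B3LYP-D3(BJ)/def2-SVP puts this step's reaction energy too low: on the same geometries ωB97M-V/def2-TZVP gives -52.3 kcal/mol.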